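Student: What can I read from the structures of this step, and how do I treat its reaction energy?

Tutor: Start with the groups, as the drawing gives them: `C/[N:1]=[C:3](\C)[CH-:8][N+:2]#[C:6]c1ccccc1>>C[n:1]1[c:3](C)[cH:8][n:2][c:6]1-c1ccccc1`. On the left, N1 carries a methyl group and C6 carries a phenyl ring, and these are the two atoms that become bonded. C3, next to N1, carries a second methyl group, and C8 carries a single hydrogen. The step drawn here, read from left to right, is a ring closure of a C-imidoyl nitrile ylide to an imidazole. The reactant is an open chain with N1 at one end of the reacting stretch and C6 at the other, and it bears two formal charges: minus on C8 and plus on N2. Within that chain, C3-N1 is drawn as a double bond, C8-C3 as a single bond and C6-N2 as a triple bond. One new bond, C6-N1, joins the two ends, and no bond breaks. The product is a neutral molecule with a five-membered ring of three carbons and two nitrogens. With the double bonds of that ring placed on the drawing, C3-N1 drops to a single bond, C8-C3 rises to a double bond, and C6-N2 goes from triple to double. The new bond places the methyl-bearing N1 directly beside the phenyl-bearing C6. Both sides hold the same atoms. Geometries, harmonic frequencies and energies are all computed at B3LYP-D3(BJ)/def2-SVP in the gas phase; each reaction energy is the difference between the reactant and the product, each at its lowest located minimum: what the product side has, less what the reactant side has; throughout this class one molecule becomes another. In electronic energy the reaction energy is -60.4 kcal/mol, with zero-point energy -57.2 kcal/mol: this step's correction comes to +3.2 kcal/mol. Zero-point energy is what vibrations hold even at absolute zero; no molecule is gained or lost here, so the correction reflects stiffer or softer vibrations, not more or fewer of them. Taking every class together, over 14,077 computed steps in which one molecule becomes another, none larger than 26 non-hydrogen atoms, the corrections have their median at 0.0 kcal/mol; -0.9 kcal/mol to +1.8 kcal/mol holds four in five; for a step whose class is not counted, that gives: the electronic reaction energy as it stands, margin 1.8 kcal/mol. In this one class 43 steps are counted: median correction +3.0 kcal/mol, four fifths of them between +2.7 kcal/mol and +3.3 kcal/mol; the step told here stands inside that range. The class's rule gives a further step's reaction energy with zero-point energy as its electronic reaction energy plus 3.0 kcal/mol, give or take 0.3 kcal/mol, that range's farthest reach from its median; both margins are on the correction between the two kinds of energy, neither on the level's own error. Worked on this step, the rule by the count of molecules keeps -60.4 kcal/mol; computed: -57.2 kcal/mol; 3.2 kcal/mol apart, outside the count's margin of 1.8 kcal/mol. Worked with the class's median, -60.4 kcal/mol plus 3.0 kcal/mol comes to -57.4 kcal/mol, 0.2 kcal/mol from the computed -57.2 kcal/mol, inside the class's margin of 0.3 kcal/mol; of the two the class's rule lands nearer.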